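`COC(=O)[C:2](C)=[N+:4]=[N-:7].C[C:8](C1CC1)=[S:6]`

Look at the ring of five atoms in which the bonds change: C2, N4, N7, C8 and S6. You have three of them in one molecule and two in the other, and the reaction as drawn closes them into a ring: `COC(=O)[C:2](C)=[N+:4]=[N-:7].C[C:8](C1CC1)=[S:6]>>COC(=O)[C@@:2]1(C)[N:4]=[N:7][C@:8](C)(C2CC2)[S:6]1`. As drawn, from left to right, this step is a 1,3-dipolar cycloaddition of a diazo compound to a thiocarbonyl group.

Now read the left side atom by atom. What does C2 carry? It bears a methyl group and the ester group, and a double bond joins it to N4. N4 carries the formal positive charge, and N7, at the end of the chain, carries the formal negative charge. What about the other molecule? There C8 bears a methyl group and a cyclopropyl ring, and a double bond joins it to S6. Which new bonds does the right side demand? Compare the ring in the drawn product: S6 is joined to C2, and N7 is joined to C8. So two bonds form, C2-S6 and N7-C8. Two drawn double bonds go with them: C2-N4 drops to a single bond, and S6-C8 drops to a single bond. C2 and C8 each end up with four different groups, and the drawing gives each a defined configuration.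

You have the structures, and now you need the footing for the numbers. What follows is electronic energy at B3LYP-D3(BJ)/def2-SVP in the gas phase, with each barrier counted from the complex of the two partners, wherever nothing else is named. The bond orders are of Wiberg's kind, in the IAO basis.

Put your eye on C2-S6 and N7-C8. These are the two bonds to watch. 1% into the stretch of the path in which the bonds change, the electronic energy at B3LYP-D3(BJ)/def2-SVP in the gas phase stands at 5.2 kcal/mol above the complex of the two partners; C2-S6 is 2.88 Å long (bond order 0.04), N7-C8 is 2.65 Å long (0.06).

Where does the transition state lie? The transition state lies at 48% of the stretch of the path in which the bonds change. Stay with C2-S6 and N7-C8 at that point. 48% into the stretch of the path in which the bonds change, the electronic energy at B3LYP-D3(BJ)/def2-SVP in the gas phase stands at 13.7 kcal/mol above the complex of the two partners; C2-S6 is 2.45 Å long (bond order 0.33), N7-C8 is 2.10 Å long (0.38).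

How high is this pass? The climb comes out as a barrier of 13.7 kcal/mol at B3LYP-D3(BJ)/def2-SVP in the gas phase, in electronic energy, above the complex of the two partners, and beside it stands a barrier of 14.6 kcal/mol at ωB97M-V/def2-TZVP//B3LYP-D3(BJ)/def2-SVP in the gas phase, in electronic energy, above the complex of the two partners.

How far have the bond changes come there? Judged by how far the bond changes have come at the transition state, 37% on average (under 40% early, over 60% late), the transition state is early; the per cent of the stretch says where it lies on the way, which is another measure.

Do C2-S6 and N7-C8 change together, or one after the other? Along the path N7-C8 and C2-S6 change together.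

At what point is each of the two new bonds half changed? N7-C8 is half changed at 56% of the stretch of the path in which the bonds change, and C2-S6 is half changed at 58% of that stretch.

The path runs in one stage.

From the point at 48% of the stretch of the path in which the bonds change, the energy has 25.4 kcal/mol yet to fall to the minimum at the product end of the path. The calculation gives a reaction energy of -11.7 kcal/mol at B3LYP-D3(BJ)/def2-SVP in the gas phase, in electronic energy, between the minima at the two ends of the path. B3LYP-D3(BJ)/def2-SVP puts this step's reaction energy too high: on the same geometries ωB97M-V/def2-TZVP gives -20.7 kcal/mol.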